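The bonds to be made and broken can be read off the drawn reaction, `C([C@H](O)CC[C@@](C)(O)[C@H]1CC=C(C)CC1)(C)([OH:9])C.C1CCCN1c1cc[n+:8](cc1)[C:6](C(C)C)=O.CC(C(=O)[O-:3])C>>C(C)([C@H](O)CC[C@@](O)([C@H]1CC=C(C)CC1)C)(C)[O:9][C:6](C(C)C)=O.O=C([OH:3])C(C)C.c1[n:8]ccc(N2CCCC2)c1`: O9-C6 and H9-O3 form, while C6-N8 and O9-H9 break. What happens here is an acyl transfer from an acyl pyridinium ion to an alcohol, with a carboxylate taking the proton.

What surrounds the reacting atoms? In the substrate, O9 belongs to a hydroxyl group on a carbon that carries two methyl groups, and the neighbouring carbon bears a hydroxyl group of its own. A third hydroxyl group stands elsewhere in the substrate, and the drawn reaction leaves it unchanged. H9 sits on O9. In the isobutyryl pyrrolidinopyridinium, C6 is the carbonyl carbon, bonded to an isopropyl group and to N8. N8 carries the formal positive charge, and the pyrrolidine ring stands on the ring carbon opposite N8. In the isobutyrate, O3 carries the formal negative charge.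

Three questions are open. At the saddle point, how far apart are O9 and C6? How long is C6-N8 there? And does H9 stand nearer to O9 or to O3? The calculated structure shows 1.85 Å for O9-C6 and 1.21 Å for H9-O3 and 1.55 Å for C6-N8 and 1.20 Å for O9-H9 in the transition structure.

Each of these lengths needs something to be set against. For the bonds that break, the reference is a C6-N8 distance of 1.48 Å at the path's reactant end and an O9-H9 distance of 0.99 Å at the reactant end of the path. For the bonds that form, the reference is an O9-C6 distance of 1.36 Å at the path's product end and an H9-O3 distance of 0.98 Å in the path's last minimum.

What do the electrons say about each bond at the saddle point? GFN2-xTB provided the bond orders, of Wiberg's kind. For the bonds that form, the calculation shows an O9-C6 bond order of 0.41 at the saddle point and an H9-O3 bond order of 0.43. For the bonds that break, it has a C6-N8 bond order of 0.79 and an O9-H9 bond order of 0.39.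

Only now comes the question of height. The energies and structures were computed with the neural network potential OrbMol v2. The potential imitates ωB97M-V/def2-TZVPD. A small network taught on like steps at the potential's target DFT level adjusted the electronic energies and left the geometries unchanged. Gas-phase electronic energy is meant, measured from the starting minimum; in that minimum the molecules form one complex. This step has a barrier of 7.9 kcal/mol. A single arrangement and conformer of the partners was followed, and a lower one is not ruled out.

And where does the step finish in energy? The computation shows an energy change of -15.7 kcal/mol between the minima at either end, where the products remain together as one complex. Zero-point energy is not part of the electronic energies, while a hydrogen moves in this step. At the end of this path the pyridine has left the carbon; a shallow tetrahedral adduct on the way is not ruled out at the reference level.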